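`Br/[CH:6]=[CH:9]/[CH:8]=[CH2:3].C[C:1](C)=[CH:2]C=O`

The question is what number "the barrier" of this step is, and how that number depends on the way it is counted.

The ring of six reacting atoms, C3, C8, C9, C6, C2 and C1, stands in the reaction `Br/[CH:6]=[CH:9]/[CH:8]=[CH2:3].C[C:1](C)=[CH:2]C=O>>C[C:1]1(C)[CH2:3][CH:8]=[CH:9][C@H:6](Br)[C@H:2]1C=O`. The step drawn here, read from left to right, is a Diels-Alder reaction. C6 bears the bromine, C2 bears the formyl group and C1 bears two methyl groups. The new bonds C3-C1 and C6-C2 form, C8-C9 rises to a double bond, and C3-C8, C9-C6 and C1-C2 each drop to a single bond. The transition state in question is the exo one.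

How high is this saddle point, and what becomes of its height under each kind of energy and from each starting point? The setting, unless another is named: electronic energy, ωB97M-V/def2-TZVP//B3LYP-D3(BJ)/def2-SVP, the gas phase, with a barrier measured from the separated molecules. The calculation gives the step a barrier of 20.9 kcal/mol at ωB97M-V/def2-TZVP//B3LYP-D3(BJ)/def2-SVP in the gas phase, in electronic energy, above the separated molecules.

The next kinds of energy come one at a time. Adding the vibrational zero point, the step has a barrier of 23.0 kcal/mol at ωB97M-V/def2-TZVP//B3LYP-D3(BJ)/def2-SVP in the gas phase, in electronic energy with zero-point energy, above the separated molecules. The enthalpy count brings a barrier of 21.9 kcal/mol at ωB97M-V/def2-TZVP//B3LYP-D3(BJ)/def2-SVP in the gas phase, in enthalpy, above the separated molecules. For the harmonic treatment of free energy, the figure is a barrier of 37.1 kcal/mol at ωB97M-V/def2-TZVP//B3LYP-D3(BJ)/def2-SVP in the gas phase, in free energy (harmonic, 1 atm), above the separated molecules.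

The treatment of low modes after Grimme places the entropy of each vibration between that of a harmonic oscillator and that of a free rotor, the closer to the rotor the softer the vibration, while zero-point energy and enthalpy stay harmonic. With this treatment, the step has a barrier of 37.6 kcal/mol at ωB97M-V/def2-TZVP//B3LYP-D3(BJ)/def2-SVP in the gas phase, in free energy (low modes after Grimme, 1 atm), above the separated molecules.

The standard state is the remaining choice. Under the other standard state, the harmonic treatment yields a barrier of 35.2 kcal/mol at ωB97M-V/def2-TZVP//B3LYP-D3(BJ)/def2-SVP in the gas phase, in free energy (harmonic, 1 M), above the separated molecules. The treatment of low modes there yields a barrier of 35.7 kcal/mol at ωB97M-V/def2-TZVP//B3LYP-D3(BJ)/def2-SVP in the gas phase, in free energy (low modes after Grimme, 1 M), above the separated molecules.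

From where is the barrier counted? The two partners also form a complex, and this minimum is a starting point of its own. Counted from there, the step has a barrier of 23.9 kcal/mol at ωB97M-V/def2-TZVP//B3LYP-D3(BJ)/def2-SVP in the gas phase, in electronic energy, above the complex of the two partners. The enthalpy count from the same complex brings a barrier of 23.6 kcal/mol at ωB97M-V/def2-TZVP//B3LYP-D3(BJ)/def2-SVP in the gas phase, in enthalpy, above the complex of the two partners. For free energy with the treatment of low modes, the same complex gives a barrier of 28.2 kcal/mol at ωB97M-V/def2-TZVP//B3LYP-D3(BJ)/def2-SVP in the gas phase, in free energy (low modes after Grimme, 1 atm), above the complex of the two partners.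

How far apart do the two zeros lie? Counted from the complex of the two partners the barrier in electronic energy at B3LYP-D3(BJ)/def2-SVP in the gas phase is 4.0 kcal/mol higher than counted from the separated molecules. Keep basis-set superposition in mind: with a double-zeta basis, partners that sit close use each other's basis functions, so the complex and the saddle point both come out a few kcal/mol too low relative to the separated molecules.

Where does the path end? The step leads to `CC1(C)CC=C[C@H](Br)[C@H]1C=O`. The step has a reaction energy of -34.9 kcal/mol at B3LYP-D3(BJ)/def2-SVP in the gas phase, in electronic energy, between the minima at the two ends of the path. The same path has a reaction energy of -39.3 kcal/mol at ωB97M-V/def2-TZVP//B3LYP-D3(BJ)/def2-SVP in the gas phase, in electronic energy, between the minima at the two ends of the path.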